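`CC[c:2]1o[cH:5][cH:7][cH:4]1.CC(=O)/[CH:9]=[CH:8]/Cl`

Two carbon-carbon bonds have to be made in this step, C2-C9 and C5-C8, and none has to be broken. The remaining changes are shifts of bond order inside the two partners. In the furan `CC[c:2]1o[cH:5][cH:7][cH:4]1`, C2-C4 drops to a single bond and C7-C5 drops to a single bond, while C4-C7 rises to a double bond. In the chloro enone `CC(=O)/[CH:9]=[CH:8]/Cl`, C9-C8 drops to a single bond. C2 carries the ethyl group, C9 the acetyl group and C8 the chlorine atom. The product `CC[C@:2]12O[C@H:5]([CH:7]=[CH:4]1)[C@H:8](Cl)[C@H:9]2C(C)=O` is a bicycle in which the ring oxygen bridges C2 and C5.

At the saddle point the reacting atoms form a ring of six atoms; the approach is exo and the enone is s-cis. The saddle point and the minima on both sides of it were optimised at B3LYP-D3(BJ)/def2-SVP in the gas phase. All other levels discussed below are single points on those structures.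

What this case can show is limited and worth stating as questions. How high is the barrier of this cycloaddition? By how much does the number differ when the same set of structures is evaluated at another level? What does each change of level do to the reaction energy? As a convention, energies are given in electronic energy at B3LYP-D3(BJ)/def2-SVP in the gas phase, unless something else is named, and a barrier is counted from the separated molecules.

The shifts are taken from the level of the geometries. For the version that keeps the basis set, in electronic energy in the gas phase, the change from B3LYP-D3(BJ)/def2-SVP to B3LYP/def2-SVP//B3LYP-D3(BJ)/def2-SVP raises the barrier, counted from the separated molecules, by 10.8 kcal/mol. For the next level, in electronic energy in the gas phase, the change from B3LYP-D3(BJ)/def2-SVP to B3LYP-D3(BJ)/def2-TZVP//B3LYP-D3(BJ)/def2-SVP raises the barrier, counted from the separated molecules, by 3.3 kcal/mol. For the remaining one, in electronic energy in the gas phase, the change from B3LYP-D3(BJ)/def2-SVP to M06-2X/def2-TZVP//B3LYP-D3(BJ)/def2-SVP raises the barrier, counted from the separated molecules, by 4.7 kcal/mol.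

The barriers themselves come in the same order of levels: on the geometries optimised at B3LYP-D3(BJ)/def2-SVP, the saddle point's and those of the minima on both sides, the barrier in electronic energy above the separated molecules in the gas phase comes to 13.7 kcal/mol at B3LYP-D3(BJ)/def2-SVP, 24.5 kcal/mol at B3LYP/def2-SVP, 17.0 kcal/mol at B3LYP-D3(BJ)/def2-TZVP and 18.4 kcal/mol at M06-2X/def2-TZVP.

The reaction energies are a separate matter, again for this one step only. The level of the geometries yields a reaction energy in electronic energy between the separate, relaxed molecules of the two sides at B3LYP-D3(BJ)/def2-SVP in the gas phase that comes to -9.1 kcal/mol. The single point with the same basis set has a reaction energy in electronic energy between the separate, relaxed molecules of the two sides at B3LYP/def2-SVP//B3LYP-D3(BJ)/def2-SVP in the gas phase that comes to 3.2 kcal/mol. Next stands a reaction energy in electronic energy between the separate, relaxed molecules of the two sides at B3LYP-D3(BJ)/def2-TZVP//B3LYP-D3(BJ)/def2-SVP in the gas phase that comes to -3.8 kcal/mol. The series closes with a reaction energy in electronic energy between the separate, relaxed molecules of the two sides at M06-2X/def2-TZVP//B3LYP-D3(BJ)/def2-SVP in the gas phase that comes to -9.5 kcal/mol.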